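Put yourself in the forecaster's chair. It could see the structures, the bond that changes, the level and the medium, and it knew what it had to estimate; it could see no number from any calculation.

Here is the reaction as drawn, with labels on the reacting atoms: `c12nc(c(Nc3ccccc3F)nc1non2)Nc1[c:7]([cH:2][cH:8]cc1)OCC.[CH3:5]>>o1nc2nc(c(NC3[C:7]([C@@H:2]([CH:8]=CC=3)[CH3:5])OCC)nc2n1)Nc1ccccc1F`. In kind, the step is an addition of a small carbon radical to a carbon of a six-membered aromatic ring.

What can you read off for yourself? C5 is the carbon of the methyl radical, and C2 is a ring carbon bearing hydrogen. C2 has two ring neighbours, C7 and C8, and C7 carries the ethoxy group. The other neighbour of C7 carries the amino nitrogen that joins the ring to the rest of the molecule. The bond C2-C5 forms, and no bond on the drawing breaks. In the product C2 bears the methyl group, and C7 is drawn with the unpaired electron.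

How would somebody reason from that alone? The forecaster reasoned that the step would give up one aromatic ring for a strong carbon-carbon bond. It concluded that the step should be clearly exothermic, with an early transition state. The forecaster pictured the unpaired electron spread over a system that included C7 and C8. It expected some stabilisation from the ethoxy oxygen on that system. It thought the methyl radical would be close to neutral in polarity, so the ring should offer no large polar gain or penalty.

What height, then? The forecaster judged that spin stabilisation and the polarisable substrate should put the barrier under that of methyl addition to plain benzene. And the forming bond? The forecaster expected C2-C5 to be long at an early transition state, with the methyl radical nearly planar.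

Now to the calculation. The measure is gas-phase electronic energy, from the isolated molecules. A neural network potential named OrbMol v2 provided both geometries and energies.

How high is the climb? The calculation yields a 9.7 kcal/mol barrier. The blind forecast of 7.5 kcal/mol for the barrier came out 2.2 kcal/mol too low. For the step as a whole, you get a reaction energy of -14.6 kcal/mol between the separated, relaxed molecules of the two sides. The barrier belongs to one starting conformer.

Now look at the two ring bonds at C2. The reactant picture has C7-C2 measuring 1.38 Å at the start of the path and C2-C8 at 1.39 Å at the reactant end of the path. Then come C7-C2 at 1.41 Å at the saddle and C2-C8 at 1.42 Å in the transition state. And then you reach C7-C2 at 1.50 Å at the path's product end and C2-C8 at 1.50 Å in the path's last minimum.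

And C2-C5, the bond that forms? The computation gives C2-C5 measuring 1.54 Å at the path's end. Beside it stands C2-C5 at 2.17 Å in the transition structure. The forecast of 2.28 Å for C2-C5 lay 0.11 Å too long. The potential imitates ωB97M-V with def2-TZVPD. To agree with DFT on similar steps, the energy of the separated reactants was raised by four tenths of a kcal/mol.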